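In `CS[C:6](=O)[O:8]/[CH:4]=[CH:9]\[CH:7]=[N:2]\C>>CS[C:6](=O)[N:2](C)/[CH:7]=[CH:9]\[CH:4]=[O:8]`, the carbonyl carbon C6 carries a doubly bonded oxygen and a methylsulfanyl group, and on the left of the arrow its third bond runs to O8. As drawn, from left to right, this step is a 1,5-shift of an acyl group from oxygen to nitrogen. O8 stands at one end of a five-atom chain, O8, C4, C9, C7, N2. C4 and C9 share a double bond drawn cis, with O8 and C7 on the same side, and C7 and N2 share a second double bond. Each of C4, C9 and C7 bears one hydrogen, and N2 bears a methyl group. On the right of the arrow, N2-C6 forms and O8-C6 breaks, and N2 is bonded to C6, C7 and its methyl group. C4-O8 rises to a double bond and C9-C4 drops to a single bond; C4 is an aldehyde carbon in the product. C7-C9 rises to a double bond, drawn cis, with N2 and C4 on the same side, and N2-C7 drops to a single bond. Every barrier here is an electronic energy at B3LYP-D3(BJ)/def2-SVP; nothing was optimised in a solvent model: the gas-phase geometries are kept, and the energy in such a model is computed on them as they are; barriers are heights above the reactant at its lowest located minimum. This step has a barrier of 12.0 kcal/mol in the gas phase and one of 10.0 kcal/mol in a conductor-like polarizable continuum model of acetonitrile, a shift of -2.0 kcal/mol with the change of medium. In the class as counted, 155 steps, the median shift of the barrier is -1.8 kcal/mol; eight of ten lie between -2.9 kcal/mol and -0.5 kcal/mol; this step, itself counted, lies within that span. Turning to a further step of this class, take 1.8 kcal/mol off the value in the gas phase, and the result estimates that step's barrier in the conductor-like model of acetonitrile, in most cases within 1.3 kcal/mol, the span's greatest distance from the median; the margin is as wide as the shift scatters in the class and says nothing of a model's accuracy; the margin of this class is larger than half of its median shift (1.3 kcal/mol against 1.8 kcal/mol): in eight of ten counted steps the barrier shifts the same way, by -2.9 kcal/mol at one end and -0.5 kcal/mol at the other. With this step's own numbers the rule reads 12.0 kcal/mol less 1.8 kcal/mol, or 10.2 kcal/mol, and the calculation in the conductor-like model of acetonitrile has 10.0 kcal/mol, so that 0.2 kcal/mol lies between the two, inside the margin; the barrier in the gas phase, left as it is, lies 2.0 kcal/mol from the value computed in the conductor-like model of acetonitrile.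

How often such an estimate holds was counted on some computed cases of the class; for further cases it may hold less often.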